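I start with what is drawn: `CC(=O)/[CH:8]=[N+:9](/C)[O-:3].COC(=O)CC[C:2]#[CH:6]>>COC(=O)CC[C:2]1=[CH:6][O:3][N:9](C)[C@@H:8]1C(C)=O`. C8 carries an acetyl group and one hydrogen, and it is double-bonded to N9. N9 carries a methyl group and O3, with a formal positive charge on N9 and a formal negative charge on O3. C6 is the alkyne end with its hydrogen. C2 carries a chain of two methylene groups that ends in the ester group.

The step drawn here, read from left to right, is a 1,3-dipolar cycloaddition of a nitrone to an alkyne.

C8-C2 forms and O3-C6 forms, so a ring closes on five atoms: C2, C6, O3, N9 and C8. C8-N9 drops to a single bond. C2-C6 is drawn triple on the left and double on the right.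

What height comes from that? The forecaster reasoned that the acetyl group would pull electron density out of the dipole and should speed the addition. The forecaster reasoned that the partner would behave as an ordinary alkyl-substituted terminal alkyne. The forecaster judged that the s-trans arrangement would carry no large penalty. The forecaster thought the chain on C2 next to C8 would be the less natural orientation, and it reasoned that this would add to the barrier. The forecaster expected a strong release of energy because two new sigma bonds and a ring double bond would replace the triple bond and the dipole.

Now I need an energy. What follows is electronic energy at ωB97M-V/def2-TZVP on geometries from B3LYP-D3(BJ)/def2-SVP in the gas phase, with each barrier counted from the separated molecules, wherever nothing else is named. The saddle point stands at a 10.2 kcal/mol barrier in electronic energy above the separated molecules at ωB97M-V/def2-TZVP//B3LYP-D3(BJ)/def2-SVP in the gas phase. Concerning this saddle point, the blind forecast of 17.0 kcal/mol for the barrier in electronic energy above the separated molecules at ωB97M-V/def2-TZVP//B3LYP-D3(BJ)/def2-SVP in the gas phase turned out 6.8 kcal/mol too high.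

I go on to the other kinds of energy. With zero-point energy I write an 11.8 kcal/mol barrier in electronic energy with zero-point energy above the separated molecules at ωB97M-V/def2-TZVP//B3LYP-D3(BJ)/def2-SVP in the gas phase. Enthalpy gives an 11.1 kcal/mol barrier in enthalpy above the separated molecules at ωB97M-V/def2-TZVP//B3LYP-D3(BJ)/def2-SVP in the gas phase. Free energy gives a 25.8 kcal/mol barrier in free energy (harmonic, 1 atm) above the separated molecules at ωB97M-V/def2-TZVP//B3LYP-D3(BJ)/def2-SVP in the gas phase. Changing the standard state gives a 23.9 kcal/mol barrier in free energy (harmonic, 1 M) above the separated molecules at ωB97M-V/def2-TZVP//B3LYP-D3(BJ)/def2-SVP in the gas phase.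

The treatment of low modes after Grimme places each vibration's entropy between that of a harmonic oscillator and that of a free rotor, closer to the rotor the softer the vibration, and it leaves zero-point energy and enthalpy harmonic. That treatment gives a 26.3 kcal/mol barrier in free energy (low modes after Grimme, 1 atm) above the separated molecules at ωB97M-V/def2-TZVP//B3LYP-D3(BJ)/def2-SVP in the gas phase. With the standard state changed again, I write a 24.4 kcal/mol barrier in free energy (low modes after Grimme, 1 M) above the separated molecules at ωB97M-V/def2-TZVP//B3LYP-D3(BJ)/def2-SVP in the gas phase.

Now I hold the geometries still and change the method. Level after level on the same structures (the saddle point and the minima on both sides, from B3LYP-D3(BJ)/def2-SVP), the barrier in electronic energy above the separated molecules in the gas phase reads 4.8 kcal/mol at B3LYP-D3(BJ)/def2-SVP, 11.3 kcal/mol at B3LYP-D3(BJ)/def2-TZVP, 6.2 kcal/mol at M06-2X/6-31G(d), 13.6 kcal/mol at ωB97X-D/def2-TZVP and 10.2 kcal/mol at ωB97M-V/def2-TZVP. I take the shifts one at a time. First, from B3LYP-D3(BJ)/def2-SVP to B3LYP-D3(BJ)/def2-TZVP//B3LYP-D3(BJ)/def2-SVP the barrier, counted from the separated molecules, rises by 6.5 kcal/mol; both barriers are in electronic energy in the gas phase. Next, from B3LYP-D3(BJ)/def2-SVP to M06-2X/6-31G(d)//B3LYP-D3(BJ)/def2-SVP the barrier, counted from the separated molecules, rises by 1.4 kcal/mol; both barriers are in electronic energy in the gas phase. Then, from B3LYP-D3(BJ)/def2-SVP to ωB97X-D/def2-TZVP//B3LYP-D3(BJ)/def2-SVP the barrier, counted from the separated molecules, rises by 8.8 kcal/mol; both barriers are in electronic energy in the gas phase.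

Continuum models come last. First, going from the gas phase to a conductor-like polarizable continuum model of toluene at B3LYP-D3(BJ)/def2-SVP, in electronic energy, raises the barrier, counted from the separated molecules, by 3.4 kcal/mol. Next, going from the gas phase to the SMD (solvation model based on density) continuum model of toluene at B3LYP-D3(BJ)/def2-SVP, in electronic energy, raises the barrier, counted from the separated molecules, by 4.1 kcal/mol. Then, going from the gas phase to a conductor-like polarizable continuum model of acetonitrile at B3LYP-D3(BJ)/def2-SVP, in electronic energy, raises the barrier, counted from the separated molecules, by 6.2 kcal/mol. Finally, going from the gas phase to the SMD (solvation model based on density) continuum model of acetonitrile at B3LYP-D3(BJ)/def2-SVP, in electronic energy, raises the barrier, counted from the separated molecules, by 6.5 kcal/mol.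

Where does the step lead? The path ends with a reaction energy of -41.0 kcal/mol in electronic energy between the minima at the two ends of the path at ωB97M-V/def2-TZVP//B3LYP-D3(BJ)/def2-SVP in the gas phase. I also note a reaction energy of -36.3 kcal/mol in electronic energy between the minima at the two ends of the path at B3LYP-D3(BJ)/def2-SVP in the gas phase. The separate molecules show a reaction energy of -51.0 kcal/mol in electronic energy between the separate, relaxed molecules of the two sides at ωB97M-V/def2-TZVP//B3LYP-D3(BJ)/def2-SVP in the gas phase. The blind forecast of -40.0 kcal/mol for the reaction energy in electronic energy between the separate, relaxed molecules of the two sides at ωB97M-V/def2-TZVP//B3LYP-D3(BJ)/def2-SVP in the gas phase turned out 11.0 kcal/mol too high.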